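The question is which bonds change in `c1cccc(c1)/[CH:8]=[CH:3]/C(=O)NNc1c(Cl)cncc1Cl.[cH:5]1o[cH:7][cH:4][cH:6]1>>c1(c(NNC(=O)[C@@H:3]2[C@H:8]([C@H:5]3[CH:6]=[CH:4][C@@H:7]2O3)c2ccccc2)c(cnc1)Cl)Cl`, what the transition state looks like and how high the barrier is.

On the alkene of the substrate, C3 carries the carbonyl group and C8 carries the phenyl ring. In the furan, C5 and C7 are the ring carbons bonded to oxygen, and C6 and C4 lie between them. Two bonds form, C8-C5 and C3-C7, and in the product the oxygen bridges C5 and C7. In the product C3-C8 becomes single, C5-C6 and C4-C7 drop to single bonds, and C6-C4 becomes a double bond. Read left to right, the step is a Diels-Alder reaction.

The forecaster reasoned that the furan would be a poor diene because it would give up aromatic stabilisation. It thought that the amide-type carbonyl would be a weak acceptor because the nitrogen lone pair would donate into it. The forecaster argued that the phenyl group on C8 would stabilise the alkene through conjugation and that part of this would be lost. The forecaster judged that these factors would raise the barrier.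

The forecaster reasoned that the carbonyl group would polarise the alkene and would make C8 the electrophilic end. It expected C5 of the furan to attack there. It argued that the phenyl group would hinder C8 and that this would moderate the asynchrony. The forecaster concluded that C8-C5 would be the more advanced bond and that C3-C7 would be the longer one. Both geometries and energies were produced by OrbMol v2, a neural network potential. The potential mimics ωB97M-V/def2-TZVPD. Geometries and energies both carry a correction from a small network trained on like steps at the potential's target DFT level.

The next question is how long the two forming bonds are at the transition state. C8-C5 at the transition state, 2.13 Å, and C3-C7, 2.10 Å, are about the same. The blind guess of 2.12 Å for C8-C5 at the saddle point came out 0.01 Å too short. For the other new bond, the forecast of 2.33 Å for C3-C7 ended up 0.23 Å too long. For scale, the new ring bonds appear as C8-C5 measuring 1.56 Å at the product end and C3-C7 measuring 1.56 Å at the product end.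

GFN2-xTB gave the Wiberg bond orders and the charges. The two new bonds appear as C8-C5 with a bond order of 0.36 at the saddle and C3-C7 with a bond order of 0.37. Between the alkene carbons the saddle point has C3-C8 with a bond order of 1.40. Inside the furan ring the computed structure shows C5-C6 with a bond order of 1.32, C6-C4 with a bond order of 1.55 and C4-C7 with a bond order of 1.31.

Now the height of the step.

Counting starts at the separated molecules, in gas-phase electronic energy.

The calculation finds an 18.9 kcal/mol barrier. On the height of the step, the blind forecast of 21.0 kcal/mol for the barrier ended up 2.1 kcal/mol too high. For the overall step there is a reaction energy that comes to -13.8 kcal/mol between the separated, relaxed molecules of the two sides. The barrier belongs to a single initial conformer. The carbonyl group on the alkene lies away from the diene (exo), and the other approach is not told here.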